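Start with the groups at the reacting atoms of this reaction: `COc1ccc([C@H:3]([CH:8]=[CH2:4])[S:7][C:5]#[N:2])cc1>>COc1ccc(/[CH:3]=[CH:8]/[CH2:4][N:2]=[C:5]=[S:7])cc1`. As drawn, from left to right, this step is a [3,3]-sigmatropic rearrangement of an allylic cyanate or thiocyanate to an isocyanate or isothiocyanate. What do you find on C3 in the reactant `[CH2:4]=[CH:8][C@H:3]([S:7][C:5]#[N:2])c1ccc(OC)cc1`? Four different groups: one hydrogen, an aryl ring with a methoxy group para to C3, a vinyl group made of C8 and C4, and the sulfur atom S7. So C3 is a stereocentre, and it is also the benzylic carbon. What sits on the sulfur? S7 links C3 to C5, and C5 carries a triple bond to the terminal nitrogen N2: that is the thiocyanate group. And the vinyl group? C8 bears one hydrogen, and C4 is a methylene end with two hydrogens. Now trace the chain of reacting atoms: C4, C8, C3, S7, C5, N2. You have a chain of six atoms, with C4 and N2 at its two ends. Which bond breaks? S7-C3 breaks. Which bond forms? N2-C4 forms, joining the two ends of that chain. What happens to the bonds in between? C3-C8 rises to a double bond and C8-C4 drops to a single bond. On the other side, C5-S7 rises to a double bond and N2-C5 drops to a double bond. At the saddle point the reacting atoms form a ring of six atoms. What is new in the product `COc1ccc(/[CH:3]=[CH:8]/[CH2:4][N:2]=[C:5]=[S:7])cc1`? C4 is now a methylene group bonded to nitrogen, sulfur stands at the end of the isothiocyanate group, and the new alkene between C3 and C8 is drawn trans, with the aryl ring on C3. Barriers from the reactant at its lowest located minimum, in electronic energy, in the gas phase, on geometries optimised at B3LYP-D3(BJ)/def2-SVP. This step's barrier is 11.0 kcal/mol at B3LYP-D3(BJ)/def2-SVP and 11.7 kcal/mol at B3LYP-D3(BJ)/def2-TZVP: it moves by +0.7 kcal/mol. In its class, 165 steps computed alike, the same change comes to -2.1 kcal/mol in the median and to between -2.6 kcal/mol and -0.8 kcal/mol in eight of ten: this step lies over the upper end of that span. In eight of ten or more of these steps the class's median, added to the barrier at B3LYP-D3(BJ)/def2-SVP, gave the barrier at B3LYP-D3(BJ)/def2-TZVP to within 1.3 kcal/mol: on a next step of the class computed alike allow for that much. On this step itself 11.0 kcal/mol with the median added gives 8.9 kcal/mol, 2.8 kcal/mol from the 11.7 kcal/mol at B3LYP-D3(BJ)/def2-TZVP: outside that allowance; taken as it is, the barrier at B3LYP-D3(BJ)/def2-SVP misses that at B3LYP-D3(BJ)/def2-TZVP by 0.7 kcal/mol; this step is itself among the 165 steps counted. With the geometries unchanged, a better level, ωB97M-V/def2-TZVP, gives this step a barrier of 21.9 kcal/mol.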